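Every atom keeps its bonded partners on both sides of the step, and start and end are drawn alike. In each the step is a rotation around the bond linking two aromatic rings, through the plane. All the numbers in these notes come from one source. Geometries and energies were obtained with OrbMol v2, a neural network potential. Three molecules to look at, each with its own pair of rings and its own neighbours around the axis.

First, `c1c(-c2cnc(N)nc2)ccc2c1[n:5][c:3]([n:2]2[C:1](C)(C)C)-[c:8]1[cH:7]c(cc[c:6]1[C:4](NC)=O)F`, case A. The axis C8-C3 joins a fluorinated benzene ring to a benzimidazole. C6 carries a methyl amide through C4, N2 carries a tertiary butyl group through C1, and the benzo part of the benzimidazole carries an aminopyrimidine. Of the four atoms beside the axis of case A, C6 bears an acyl carbon, C7 bears a hydrogen, N2 bears a branched alkyl carbon and N5 is bare. At the top C6 of case A faces N5 and C7 faces N2. Where C6 of case A passes N5, the nearest approach is C4···N5 at 2.52 Å. The twist of one ring against the other of case A reads 2° at the top, against about 75° at the outset and about 80° at the finish. A turn about C4-C6 of case A comes with the motion, and a turn about N2-C1 of case A comes with the motion.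

Second, `n1cn[c:11](N(C)[CH3:10])[c:9]([cH:12]1)-[c:13]1[n:14](C2CC2)c2c(cc(F)c(F)c2)[n:15]1`, case B. The axis C9-C13 joins a pyrimidine to a benzimidazole with two fluorines on its benzo part. C11 carries a dimethylamino group, and N14 carries a cyclopropyl ring. Of the four atoms beside the axis of case B, C11 bears a nitrogen substituent, C12 bears a hydrogen, N14 bears a branched alkyl carbon and N15 is bare. Going through the plane brings C11 of case B past N15 and C12 past N14. Where C11 of case B passes N15, H10···N15 closes to 2.42 Å at the top. The angle between the two ring planes of case B goes from about 55° at the outset to 24° at the top and to about 55° at the finish.

Third, `c1n[n:16]([CH:18](C)C)[c:23]([n:22]1)-[c:17]1[cH:24]ccc[c:20]1[NH:19]CC1=NCCN1`, case C. The axis C23-C17 joins a triazole to a benzene ring. N16 carries an isopropyl group through C18, and C20 carries, through N19, a methylene leading to an imidazoline. Of the four atoms beside the axis of case C, N16 bears a branched alkyl carbon, N22 is bare, C20 bears a nitrogen substituent and C24 bears a hydrogen. At the top N16 of case C faces C24 and N22 faces C20. Where N16 of case C passes C24, H18···H24 closes to 1.79 Å at the top. At the outset the twist about C23-C17 of case C is about 50°, at the top 3°, at the finish about 45°. The group joined through C18-N16 of case C turns as well, and C20-N19 of case C turns as well on the way.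

How do the three barriers rank, with those neighbours in mind?

The scale is gas-phase electronic energy, from the first minimum. The saddle search returns a barrier of 19.3 kcal/mol for case A. Next on the page stands a climb of 12.7 kcal/mol to the saddle point for case B. The last line reads a climb of 5.6 kcal/mol to the saddle point for case C. One starting conformer of each molecule was followed. The second minimum of case A sits 2.6 kcal/mol above the first. A single way over the top was computed for each molecule, and more may exist. The second minimum of case B sits 2.0 kcal/mol above the first. The potential was trained to match ωB97M-V/def2-TZVPD. The end of case C lies at 0.9 kcal/mol against the start, which counts as level. From the lowest barrier to the highest the order is case C, case B, case A. Each drawing also carries its own outer groups: the aminopyrimidine on case A, the two fluorines on case B, the imidazoline on case C. The molecules differ in more than the groups next to the axis.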